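In `CCC[C:1]([CH:4]=[CH2:6])=[CH2:2].C/[CH:9]=[CH:3]\[N+](=O)[O-]>>CCC[C:1]1=[CH:4][CH2:6][C@H:9](C)[C@H:3]([N+](=O)[O-])[CH2:2]1`, two bonds have to be made: C6-C9 and C2-C3. No pair of atoms is parted in the drawing. C6-C4 drops to a single bond, C1-C2 drops to a single bond, C9-C3 drops to a single bond, and C4-C1 rises to a double bond. The carbons C2, C1, C4 and C6 come from `[CH2:6]=[CH:4][C:1](=[CH2:2])CCC`, which bears a propyl chain on C1. The carbons C9 and C3 come from `C/[CH:9]=[CH:3]\[N+](=O)[O-]`, with a methyl group on C9 and a nitro group on C3. Read around its ring, the product `CCC[C:1]1=[CH:4][CH2:6][C@H:9](C)[C@H:3]([N+](=O)[O-])[CH2:2]1` has the six atoms C1, C4, C6, C9, C3 and C2, with stereocentres at C9 and C3.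

The step drawn here, read from left to right, is a Diels-Alder reaction.

At the exo saddle point of this step, with the nitro group as reference group, the reacting atoms form a ring of six atoms. This saddle point was located at B3LYP-D3(BJ)/def2-SVP in the gas phase, and the minima on both sides were optimised at that level too. Every other level named here is a single point on those structures. Two questions are open. How high is the barrier at each level, and how far does each value stand from the one at the level of the geometry?

For the energies, energies are given in electronic energy at B3LYP-D3(BJ)/def2-SVP in the gas phase and a barrier is counted from the separated molecules, unless something else is named. The reacting pair has to pass a 12.1 kcal/mol barrier in electronic energy above the separated molecules at B3LYP-D3(BJ)/def2-SVP in the gas phase. One single point on these structures gives an 18.1 kcal/mol barrier in electronic energy above the separated molecules at M06-2X/def2-TZVP//B3LYP-D3(BJ)/def2-SVP in the gas phase. A second gives a 16.4 kcal/mol barrier in electronic energy above the separated molecules at ωB97X-D/def2-SVP//B3LYP-D3(BJ)/def2-SVP in the gas phase. A third gives an 18.0 kcal/mol barrier in electronic energy above the separated molecules at ωB97X-D/6-311+G(d,p)//B3LYP-D3(BJ)/def2-SVP in the gas phase.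

What separates the two ends of the step? The level of the geometry returns a -51.0 kcal/mol reaction energy in electronic energy between the separate, relaxed molecules of the two sides at B3LYP-D3(BJ)/def2-SVP in the gas phase. The single points, in the same order, start with a -50.2 kcal/mol reaction energy in electronic energy between the separate, relaxed molecules of the two sides at M06-2X/def2-TZVP//B3LYP-D3(BJ)/def2-SVP in the gas phase. Next comes a -59.2 kcal/mol reaction energy in electronic energy between the separate, relaxed molecules of the two sides at ωB97X-D/def2-SVP//B3LYP-D3(BJ)/def2-SVP in the gas phase. The series closes with a -53.9 kcal/mol reaction energy in electronic energy between the separate, relaxed molecules of the two sides at ωB97X-D/6-311+G(d,p)//B3LYP-D3(BJ)/def2-SVP in the gas phase.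

Now the barriers again, each set against the level of the geometry. For the opening single point, from B3LYP-D3(BJ)/def2-SVP to M06-2X/def2-TZVP//B3LYP-D3(BJ)/def2-SVP the barrier, counted from the separated molecules, rises by 6.0 kcal/mol; both barriers are in electronic energy in the gas phase. For the second, from B3LYP-D3(BJ)/def2-SVP to ωB97X-D/def2-SVP//B3LYP-D3(BJ)/def2-SVP the barrier, counted from the separated molecules, rises by 4.3 kcal/mol; both barriers are in electronic energy in the gas phase. For the third, from B3LYP-D3(BJ)/def2-SVP to ωB97X-D/6-311+G(d,p)//B3LYP-D3(BJ)/def2-SVP the barrier, counted from the separated molecules, rises by 5.9 kcal/mol; both barriers are in electronic energy in the gas phase.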